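Look first at what sits on the reacting atoms in `CCOC[C:9]#[CH:4].C[S:1][OH:6]>>CCOC[C:9](=[CH2:4])[S@@:1](C)=[O:6]`. C9 is the internal alkyne carbon and carries the ethoxymethyl group, and C4 is the terminal alkyne carbon. On the other molecule, S1 bears a methyl group and is joined to O6, and O6 holds H6. On the right of the arrow, C9 holds both the ethoxymethyl group and S1, and C4 is a methylene end of the double bond. Which bonds must change? Two bonds form, C4-H6 and C9-S1, and one breaks, O6-H6.

The step drawn here, read from left to right, is a syn addition of a sulfenic acid to an alkyne over five centres, giving the vinyl sulfoxide.

How high should the climb be? The forecaster pictured the O6-H6 bond bending toward C4 during the approach of S1 to C9. It thought this geometric demand would stay moderate. And the energy of the whole step? The forecaster reasoned that a weak alkyne pi bond and a hydroxyl bond would be traded for a new carbon-sulfur bond, a strong vinyl carbon-hydrogen bond and a stronger sulfur-oxygen bond. It expected the step to run downhill, with the sulfoxide bond adding further gain.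

Now to the calculation. What follows is electronic energy at ωB97M-V/def2-TZVP on geometries from B3LYP-D3(BJ)/def2-SVP in the gas phase wherever nothing else is named, with each barrier counted from the separated molecules. The climb to the saddle point comes to a barrier of 13.9 kcal/mol in electronic energy above the separated molecules at ωB97M-V/def2-TZVP//B3LYP-D3(BJ)/def2-SVP in the gas phase. As for that height, the blind forecast of 23.0 kcal/mol for the barrier in electronic energy above the separated molecules at ωB97M-V/def2-TZVP//B3LYP-D3(BJ)/def2-SVP in the gas phase lies 9.1 kcal/mol over the calculated value.

So far you have seen the bare electronic energy, so what else can the barrier be? Zero-point energy is the vibrational energy that a molecule keeps even at absolute zero. Put it in and the saddle point stands at a barrier of 12.4 kcal/mol in electronic energy with zero-point energy above the separated molecules at ωB97M-V/def2-TZVP//B3LYP-D3(BJ)/def2-SVP in the gas phase. Next comes enthalpy, with a barrier of 11.7 kcal/mol in enthalpy above the separated molecules at ωB97M-V/def2-TZVP//B3LYP-D3(BJ)/def2-SVP in the gas phase. And free energy? Here you meet a barrier of 24.6 kcal/mol in free energy (harmonic, 1 atm) above the separated molecules at ωB97M-V/def2-TZVP//B3LYP-D3(BJ)/def2-SVP in the gas phase. The low modes get their own treatment in a barrier of 25.3 kcal/mol in free energy (low modes after Grimme, 1 atm) above the separated molecules at ωB97M-V/def2-TZVP//B3LYP-D3(BJ)/def2-SVP in the gas phase. What does the standard state do? The change brings a barrier of 22.7 kcal/mol in free energy (harmonic, 1 M) above the separated molecules at ωB97M-V/def2-TZVP//B3LYP-D3(BJ)/def2-SVP in the gas phase. The low-mode counterpart is a barrier of 23.4 kcal/mol in free energy (low modes after Grimme, 1 M) above the separated molecules at ωB97M-V/def2-TZVP//B3LYP-D3(BJ)/def2-SVP in the gas phase.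

Where does the step lead? The path first shows a reaction energy of -18.9 kcal/mol in electronic energy between the minima at the two ends of the path at B3LYP-D3(BJ)/def2-SVP in the gas phase. The same path also has a reaction energy of -25.9 kcal/mol in electronic energy between the minima at the two ends of the path at ωB97M-V/def2-TZVP//B3LYP-D3(BJ)/def2-SVP in the gas phase. The two sides show a reaction energy of -33.3 kcal/mol in electronic energy between the separate, relaxed molecules of the two sides at ωB97M-V/def2-TZVP//B3LYP-D3(BJ)/def2-SVP in the gas phase. The blind forecast of -29.0 kcal/mol for the reaction energy in electronic energy between the separate, relaxed molecules of the two sides at ωB97M-V/def2-TZVP//B3LYP-D3(BJ)/def2-SVP in the gas phase lies 4.3 kcal/mol over the calculated value.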